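`CS[c:1]1o[cH:4][cH:8][cH:6]1.C1CC1[CH:2]=[O:9]`

Student: If a paper quotes a barrier for this cycloaddition, how far does the number differ from one level of theory to another?

Tutor: Begin with the ring of atoms in which the bonds change. At the saddle point the reacting atoms form a ring of six: C1, C6, C8 and C4 of the furan, C2 and O9 of the aldehyde. The furan is `CS[c:1]1o[cH:4][cH:8][cH:6]1`, with a methylthio group on C1, and the aldehyde is `C1CC1[CH:2]=[O:9]`, with a cyclopropyl ring on C2. The product is `CS[C@@:1]12O[C@@H:4]([CH:8]=[CH:6]1)[O:9][C@@H:2]2C1CC1`. Reading the drawings, C1-C2 forms and C4-O9 forms, which makes two new bonds. Within the furan, C1-C6 drops to a single bond, C8-C4 drops to a single bond, and C6-C8 rises to a double bond. In the aldehyde, C2-O9 drops to a single bond. The saddle point that was located is the exo one.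

Now to what is being compared. The saddle point and the minima on both sides were optimised at B3LYP-D3(BJ)/def2-SVP, and every other level is a single point on those structures. Two questions are open. How high is the barrier at each level? And by how much does each of the other levels shift it against the level of the geometries?

A convention comes before any energy: barriers are counted from the separated molecules; unless something else is named they are given in electronic energy, in the gas phase, at B3LYP-D3(BJ)/def2-SVP. For this step the geometry's own level yields a barrier of 29.6 kcal/mol in electronic energy above the separated molecules at B3LYP-D3(BJ)/def2-SVP in the gas phase. Taking the other levels by name, one after another, the single point on the same structures comes out as a barrier of 32.1 kcal/mol in electronic energy above the separated molecules at M06-2X/def2-TZVP//B3LYP-D3(BJ)/def2-SVP in the gas phase. Next in the order stands a barrier of 28.9 kcal/mol in electronic energy above the separated molecules at PBE0-D3(BJ)/def2-TZVP//B3LYP-D3(BJ)/def2-SVP in the gas phase. The remaining level has a barrier of 30.9 kcal/mol in electronic energy above the separated molecules at ωB97X-D/def2-SVP//B3LYP-D3(BJ)/def2-SVP in the gas phase.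

The reaction energies are a separate matter, counted from one side of the equation to the other. The calculation finds an 8.1 kcal/mol reaction energy in electronic energy between the separate, relaxed molecules of the two sides at B3LYP-D3(BJ)/def2-SVP in the gas phase. The three single points, in the same order, give a 6.0 kcal/mol reaction energy in electronic energy between the separate, relaxed molecules of the two sides at M06-2X/def2-TZVP//B3LYP-D3(BJ)/def2-SVP in the gas phase, a 4.5 kcal/mol reaction energy in electronic energy between the separate, relaxed molecules of the two sides at PBE0-D3(BJ)/def2-TZVP//B3LYP-D3(BJ)/def2-SVP in the gas phase and a 4.0 kcal/mol reaction energy in electronic energy between the separate, relaxed molecules of the two sides at ωB97X-D/def2-SVP//B3LYP-D3(BJ)/def2-SVP in the gas phase.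

That leaves your actual question, the shifts of the barrier, again in the same order of levels. In electronic energy in the gas phase, the change from B3LYP-D3(BJ)/def2-SVP to M06-2X/def2-TZVP//B3LYP-D3(BJ)/def2-SVP raises the barrier, counted from the separated molecules, by 2.4 kcal/mol. In electronic energy in the gas phase, the change from B3LYP-D3(BJ)/def2-SVP to PBE0-D3(BJ)/def2-TZVP//B3LYP-D3(BJ)/def2-SVP moves the barrier, counted from the separated molecules, by 0.7 kcal/mol, which counts as about the same. In electronic energy in the gas phase, the change from B3LYP-D3(BJ)/def2-SVP to ωB97X-D/def2-SVP//B3LYP-D3(BJ)/def2-SVP raises the barrier, counted from the separated molecules, by 1.3 kcal/mol.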